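How do I size up the barrier of a step in which an aldehyde meets an enol and the two end up as one molecule?

Let us take it from the drawing: `C[CH:8]=O.O[CH:5]=[CH2:9]>>C[C:8](=O)[CH2:9][CH2:5]O`. The aldehyde `C[CH:8]=O` has its carbonyl carbon C8 between a methyl group and the carbonyl oxygen, and its third substituent is the hydrogen H8. The enol `[CH2:9]=[CH:5]O` carries a hydroxyl group and one hydrogen on C5, and C9 at the other end of the double bond is a methylene end. A class here gathers steps in which the same bonds change; in this step a carbon-carbon bond forms, a carbon-hydrogen bond forms, a carbon-hydrogen bond breaks and a carbon-carbon double bond becomes a single bond; its fellow members are steps that start from two molecules, from a public data set, recomputed here. In the steps of one class the same bonds change and the same ones share an atom; the members have at most 10 non-hydrogen atoms.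

Now the step in these labels. Each molecule contributes two reacting atoms: C8 and H8 from the aldehyde, C5 and C9 from the enol. The C8-H8 bond breaks, and H8 ends up on C5 in the new H8-C5 bond. C8-C9 forms as a new carbon-carbon bond between the two molecules. C5-C9 drops to a single bond. At the saddle point the reacting atoms C8, H8, C5 and C9 form a ring of four atoms. The product `C[C:8](=O)[CH2:9][CH2:5]O` is an open-chain ketone: C8 now bears C9 in place of H8, C9 is a methylene group, and C5 bears the hydroxyl group and two hydrogens, the former H8 among them.

The two barriers told here count from the separated molecules; in this class two molecules meet at the saddle point; all at B3LYP-D3(BJ)/def2-SVP, geometries and harmonic frequencies too, as ideal gases at 298.15 K and 1 atm each. A free energy of activation holds more than the electronic barrier: the changes in zero-point energy and thermal enthalpy, and the entropy change times minus the temperature. This step has an electronic barrier of 46.1 kcal/mol; in free energy it stands at 58.8 kcal/mol: a correction of +12.7 kcal/mol. +13.1 kcal/mol is the entropy term by itself: where two molecules moved and turned freely, one unit does so at the saddle point, and the rest has become vibration. The class is counted over 72 steps: their median correction is +12.5 kcal/mol, and four in five of them fall between +10.0 kcal/mol and +14.5 kcal/mol; the step told here lies inside that range. The rule to carry over: electronic barrier plus 12.5 kcal/mol gives the barrier in free energy, within 2.5 kcal/mol for at least four in five counted steps. Tried on this step: 46.1 kcal/mol and 12.5 kcal/mol add up to 58.6 kcal/mol; the calculation gives 58.8 kcal/mol: 0.2 kcal/mol off, inside the margin.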